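In `C[CH:3]1C[N:8]=[CH:2][O:1]1>>C[CH:3]1C[N:8]1[CH:2]=[O:1]` the bond to make is C3-N8 and the bond to break is C3-O1. A carbon-nitrogen bond forms, a carbon-oxygen bond breaks, a carbon-oxygen single bond becomes a double bond and a carbon-nitrogen double bond becomes a single bond: this step and the other members of its class, steps that start from one molecule, taken from two public data sets and computed anew, share this pattern of bonds. Membership goes by the changing bonds and by which of them share an atom, not by what else the molecule bears; the largest member has 9 non-hydrogen atoms.

The reactant is an oxazoline, a five-membered ring that runs from O1 to C2, on to N8, through a methylene carbon to C3 and back to O1. C2 stands between O1 and N8, carries one hydrogen and is joined to N8 by a double bond. C3 carries a methyl group and one hydrogen beside its single bond to O1. N8 has two neighbours, C2 and the methylene carbon, and bears no hydrogen. O1 has two neighbours, C2 and C3. C2-O1 rises to a double bond and C2-N8 drops to a single bond. At the saddle point the reacting atoms C3, O1, C2 and N8 form a ring of four atoms. The product is an aziridine, a new three-membered ring of N8, C3 and the methylene carbon, and N8 now bears a formyl group, with C2 holding one hydrogen and a double bond to O1.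

Both barriers are electronic energies in the gas phase, counted from the minimum at the reactant end of the path, on geometries from B3LYP-D3(BJ)/def2-SVP. This step's barrier is 54.1 kcal/mol at B3LYP/def2-SVP and 53.6 kcal/mol at B3LYP-D3(BJ)/def2-SVP: it moves by -0.5 kcal/mol. Its class, 50 steps computed alike, has a median of -0.5 kcal/mol for that change, with eight of ten from -1.0 kcal/mol to -0.1 kcal/mol: this step lies inside that span. In the median the class hardly moves, by -0.5 kcal/mol: what matters is the allowance; for a next step computed alike expect the barrier at B3LYP-D3(BJ)/def2-SVP within 0.5 kcal/mol of its barrier at B3LYP/def2-SVP plus the class's median: of the steps counted, eight of ten or more bear that out. Two distances for this step: 0.5 kcal/mol between its barriers at B3LYP/def2-SVP and at B3LYP-D3(BJ)/def2-SVP as they stand, 0.0 kcal/mol once the median is added (53.6 kcal/mol): the latter is within the allowance. This step is itself among the 50 steps counted.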